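`COC(=O)[CH:2]=[N+:6]=[N-:4].FC(F)(F)[C:1]#[CH:3]`

Two bonds have to be made here: C2-C3 forms and N4-C1 forms. Nothing is cut outright. The partners are the diazo ester `COC(=O)[CH:2]=[N+:6]=[N-:4]` and the alkyne `FC(F)(F)[C:1]#[CH:3]`. In the diazo ester, C2 carries the ester group and a hydrogen, N6 sits in the middle, and N4 is the terminal nitrogen with the formal negative charge. In the alkyne, C1 bears the trifluoromethyl group and C3 is the terminal carbon with its hydrogen. So the carbon end of the diazo unit meets the unsubstituted alkyne carbon, and the terminal nitrogen meets the carbon that holds the trifluoromethyl group. As the new bonds close, C2-N6 drops to a single bond and C3-C1 drops to a double bond. The product is `COC(=O)[C@H:2]1[N:6]=[N:4][C:1](C(F)(F)F)=[CH:3]1`, a five-membered ring as drawn, in which C2 is now a saturated carbon that still holds the ester group.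

At the saddle point the reacting atoms C2, N6, N4, C1 and C3 form a ring of five atoms, and the ester carbonyl group is s-trans to the reacting C2-N6 double bond. The saddle point and the minima on both sides were optimised at B3LYP-D3(BJ)/def2-SVP; every other level is a single point on those geometries.

What a synthetic chemist wants from this is plain. How high is the climb? How much energy is released on ring closure? And how does the number depend on the level that a paper happens to quote? A word on conventions comes before any energy: unless something else is named, an energy here is an electronic energy at B3LYP-D3(BJ)/def2-SVP in the gas phase, and a barrier is counted from the separated molecules.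

For the climb at the geometry's own level, the calculation finds an 11.7 kcal/mol barrier in electronic energy above the separated molecules at B3LYP-D3(BJ)/def2-SVP in the gas phase. The ring closure comes with a reaction energy of -49.0 kcal/mol in electronic energy between the separate, relaxed molecules of the two sides at B3LYP-D3(BJ)/def2-SVP in the gas phase.

Now the other levels, one name at a time. Keeping the dispersion term and changing the basis set yields a 10.3 kcal/mol barrier in electronic energy above the separated molecules at B3LYP-D3(BJ)/6-31G(d)//B3LYP-D3(BJ)/def2-SVP in the gas phase. As for the shift, set against B3LYP-D3(BJ)/def2-SVP, B3LYP-D3(BJ)/6-31G(d)//B3LYP-D3(BJ)/def2-SVP lowers the barrier, counted from the separated molecules, by 1.4 kcal/mol, both in electronic energy in the gas phase. The reaction energy there is a reaction energy of -52.3 kcal/mol in electronic energy between the separate, relaxed molecules of the two sides at B3LYP-D3(BJ)/6-31G(d)//B3LYP-D3(BJ)/def2-SVP in the gas phase.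

Next come the two levels that leave the dispersion term out. With the geometry's own basis set the result is a 17.5 kcal/mol barrier in electronic energy above the separated molecules at B3LYP/def2-SVP//B3LYP-D3(BJ)/def2-SVP in the gas phase. In terms of the shift, set against B3LYP-D3(BJ)/def2-SVP, B3LYP/def2-SVP//B3LYP-D3(BJ)/def2-SVP raises the barrier, counted from the separated molecules, by 5.8 kcal/mol, both in electronic energy in the gas phase. With the other basis set the single points show a 16.1 kcal/mol barrier in electronic energy above the separated molecules at B3LYP/6-31G(d)//B3LYP-D3(BJ)/def2-SVP in the gas phase. Here, set against B3LYP-D3(BJ)/def2-SVP, B3LYP/6-31G(d)//B3LYP-D3(BJ)/def2-SVP raises the barrier, counted from the separated molecules, by 4.4 kcal/mol, both in electronic energy in the gas phase.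

The remaining level differs in both parts of its name, and it returns a 16.6 kcal/mol barrier in electronic energy above the separated molecules at M06-2X/def2-TZVP//B3LYP-D3(BJ)/def2-SVP in the gas phase. Set against B3LYP-D3(BJ)/def2-SVP, M06-2X/def2-TZVP//B3LYP-D3(BJ)/def2-SVP raises the barrier, counted from the separated molecules, by 4.9 kcal/mol, both in electronic energy in the gas phase. For the ring closure this level has a reaction energy of -46.4 kcal/mol in electronic energy between the separate, relaxed molecules of the two sides at M06-2X/def2-TZVP//B3LYP-D3(BJ)/def2-SVP in the gas phase.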